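Which bonds have to be made and broken, label by label, in `O=[CH:5][O:7][CH2:6][CH:1]=O>>[O:7]=[CH2:6].O=[CH:5][CH:1]=O`? In this step, as in every member of its class, a carbon-carbon bond forms, a carbon-carbon bond breaks, a carbon-oxygen bond breaks and a carbon-oxygen single bond becomes a double bond; the members are steps that start from one molecule, all from two public data sets and recomputed here. The class takes in which changing bonds share an atom and leaves out all else in a structure; in size the members go up to 10 non-hydrogen atoms.

What is the starting molecule? The reactant `O=[CH:1][CH2:6][O:7][CH:5]=O` is a formate ester whose alkyl side ends in an aldehyde. Its chain runs from the formyl carbon C5 through the ester oxygen O7 and the methylene carbon C6 to the aldehyde carbon C1.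

Where do the changes fall on this chain? C5-C1 is the new bond, and it joins the two ends of the chain. C6-C1 breaks and C5-O7 breaks. C6-O7 rises to a double bond.

What sits at the reacting atoms? C5 and C1 each carry one hydrogen and a doubly bound oxygen. C6 carries two hydrogens. O7 carries no hydrogen and has its two bonds to carbon.

What shape do these atoms take at the saddle point? At the transition state the reacting atoms C5, C1, C6 and O7 form a ring of four atoms.

What comes out? The chain leaves as two molecules. In formaldehyde, `[CH2:6]=[O:7]`, C6 now bears two hydrogens and a double bond to O7. In glyoxal, `O=[CH:5][CH:1]=O`, C5 and C1 now bear each other.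

Counted from the minimum at the reactant end of the path: electronic energies, gas phase, geometries from B3LYP-D3(BJ)/def2-SVP throughout.

This step's barrier is 88.0 kcal/mol at B3LYP-D3(BJ)/def2-SVP and 89.5 kcal/mol at ωB97M-V/def2-TZVP: it moves by +1.5 kcal/mol. Among the 107 steps of its class computed alike the median move is +3.0 kcal/mol; between +0.7 kcal/mol and +5.0 kcal/mol lie eight of ten: this step lies inside that span. What carries over to a next step computed alike is the barrier at B3LYP-D3(BJ)/def2-SVP plus the class's median, with an allowance of 2.3 kcal/mol, as an estimate of the barrier at ωB97M-V/def2-TZVP: the sum lay that near in eight of ten or more of the steps counted. If nothing is added, this step's barrier at B3LYP-D3(BJ)/def2-SVP is 1.5 kcal/mol off the one at ωB97M-V/def2-TZVP; once the median is added the distance is 1.5 kcal/mol (the sum: 91.0 kcal/mol): within the allowance. The 107 steps counted include this step.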